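`C[N:3]=[N+:8]=[N-:9].Fc1ccccc1[C:5]#[CH:6]>>C[n:3]1[n:8][n:9][cH:6][c:5]1-c1ccccc1F`

`C=C[N:3]=[N+:8]=[N-:9].Fc1ccccc1[C:5]#[CH:6]>>C=C[n:3]1[n:8][n:9][cH:6][c:5]1-c1ccccc1F`

As drawn, from left to right, either reaction is a 1,3-dipolar cycloaddition of an azide to an alkyne.

The single change between the two structures is the group on N3: a methyl group in the methyl member, a vinyl group in the vinyl member. Each azide is an unbranched chain of three nitrogen atoms, N3, N8 and N9, drawn with a positive charge on the middle atom N8 and a negative charge on the terminal atom N9. The partner is the same in both reactions: ortho-fluorophenylacetylene, an aryl alkyne whose triple bond C5-C6 has the aryl ring on C5 and a hydrogen on C6. The fluorine stands on the ring carbon next to the one that carries C5. In both members two bonds form, N3-C5 and N9-C6, and no bond breaks as drawn. The varied group sits directly on N3, an atom that receives a new bond. In the vinyl member, the carbon-carbon double bond of that group stands unchanged in the product. Each product is a triazole, a five-membered ring of three nitrogen atoms and two carbon atoms. The ring runs N3, N8, N9, C6, C5, with the aryl group on C5, a hydrogen on C6, and the methyl or vinyl group on N3, next to C5.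

The numbers compared are electronic energies in the gas phase; both members' barriers are counted from the separated molecules; a gap is called only where it is larger than 1.0 kcal/mol; the geometries come from B3LYP-D3(BJ)/def2-SVP for both levels. At B3LYP-D3(BJ)/def2-SVP, the methyl member has a barrier of 12.9 kcal/mol and the vinyl member one of 13.3 kcal/mol; the gap, 0.4 kcal/mol, is too close to call. At ωB97M-V/def2-TZVP the barrier is 18.8 kcal/mol for the methyl member and 20.0 kcal/mol for the vinyl member; between the two lies a gap of 1.2 kcal/mol, the methyl member being the lower. With the change of level the methyl member's barrier moves by +5.9 kcal/mol and the vinyl member's by +6.7 kcal/mol; the gap, the vinyl member's barrier less the methyl member's, goes from +0.4 kcal/mol to +1.2 kcal/mol: a move of 0.8 kcal/mol. For the 420 pairs counted in this class, which 327 reactions make up, by size, the median move is 6.0 kcal/mol for a barrier and 0.4 kcal/mol for a gap, and eight gaps of ten move by 0.7 kcal/mol or less; of the 226 pairs whose gap is called at B3LYP-D3(BJ)/def2-SVP, the order at ωB97M-V/def2-TZVP is the same in 192, the reverse in 1 and too close to call in 33; this pair is one of those counted. Should a further pair of this class come up, take the gap at B3LYP-D3(BJ)/def2-SVP as the estimate of the gap at ωB97M-V/def2-TZVP, usually to within 0.7 kcal/mol; a single barrier is another matter: its median move, 6.0 kcal/mol, is at least twice the gap's, 0.4 kcal/mol; the 0.7 kcal/mol comes from the spread of the gaps' moves and says nothing of the error of either level. This pair's own move of the gap, 0.8 kcal/mol, lies beyond the 0.7 kcal/mol that covers eight cases of ten; and an order that cannot be called at B3LYP-D3(BJ)/def2-SVP is called at ωB97M-V/def2-TZVP: the lower barrier is the methyl member's.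

How often such an estimate holds was counted on some computed cases of the class; for further cases it may hold less often.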